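The question: how does the step `CSc1ccc([N:2]=[N+:8]=[N-:1])cc1.C[C:6]#[CH:4]>>CSc1ccc(-[n:2]2[n:8][n:1][c:6](C)[cH:4]2)cc1` run from its reactant end to its product end, where does its transition state lie, and how high is its barrier?

The answer starts from the drawing. In the azide `CSc1ccc([N:2]=[N+:8]=[N-:1])cc1` the chain N2, N8, N1 is attached to a benzene ring through N2, and that ring carries a methylthio group para to the chain. N8 bears the formal positive charge and N1 the formal negative charge; N1 is the terminal atom of the chain and has no substituent. In the alkyne `C[C:6]#[CH:4]` the triple bond joins C6, which bears the methyl group, to C4, which bears a hydrogen. The drawn product is `CSc1ccc(-[n:2]2[n:8][n:1][c:6](C)[cH:4]2)cc1`. Its new ring has five members, three nitrogens and two carbons. Two bonds form, N2-C4 and N1-C6. In the product N2 keeps the benzene ring and stands next to C4 with its hydrogen, while C6 keeps the methyl group and stands next to N1. N8 lies between N2 and N1 and belongs to neither new bond. The methylthio group stands on the benzene ring on both sides of the arrow.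

The step drawn here, read from left to right, is a 1,3-dipolar cycloaddition of an azide to an alkyne.

The drawing leaves open the energy along this path and the progress of the two new bonds at its saddle point. For the numbers that come next, unless something else is named, an energy here is an electronic energy at B3LYP-D3(BJ)/def2-SVP in the gas phase and a barrier is counted from the complex of the two partners. Bond orders are Wiberg bond orders in the IAO basis.

Where does the transition state lie? The transition state lies at 30% of the stretch of the path in which the bonds change.

How high is it? The calculation gives a 20.2 kcal/mol barrier at B3LYP-D3(BJ)/def2-SVP in the gas phase, in electronic energy, above the complex of the two partners. Beside it stands a 24.5 kcal/mol barrier at ωB97M-V/def2-TZVP//B3LYP-D3(BJ)/def2-SVP in the gas phase, in electronic energy, above the complex of the two partners.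

How far have the forming bonds come there, and is the transition state early or late? Early or late is judged here by the bond orders: on average the two forming bonds have come 22% of their way at the transition state (early under 40%, late over 60%), which makes it early; the place on the way, in per cent of the stretch, is a second measure. Along the path the bonds change in one stage.

The atoms to read next are N2 and C4, and N1 and C6. The point at 51% of the stretch of the path in which the bonds change has an electronic energy at B3LYP-D3(BJ)/def2-SVP in the gas phase of 13.5 kcal/mol above the complex of the two partners, with 2.01 Å for N2-C4 (bond order 0.53), 1.90 Å for N1-C6 (0.61). Then C4 and C6 remain the atoms to watch: the point at 98% of that stretch has an energy of -47.7 kcal/mol, with 1.48 Å for N2-C4 (bond order 1.14), 1.40 Å for N1-C6 (1.24).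

From the point at 98% of that stretch the energy has 17.6 kcal/mol yet to fall to the minimum at the product end of the path. The step as a whole has a -65.3 kcal/mol reaction energy at B3LYP-D3(BJ)/def2-SVP in the gas phase, in electronic energy, between the minima at the two ends of the path.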